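`C[C:2](C)=[S+:4][O-:5].N#C[C:9]#[C:3]C#N>>C[C:2]1(C)[S:4][O:5][C:3](C#N)=[C:9]1C#N`

`N#CC[C:2](CC#N)=[S+:4][O-:5].N#C[C:9]#[C:3]C#N>>N#CC[C:2]1(CC#N)[S:4][O:5][C:3](C#N)=[C:9]1C#N`

Read from left to right, both reactions drawn here are of one class: each is a 1,3-dipolar cycloaddition of a sulfine (a thiocarbonyl oxide) to an alkyne.

The two structures differ at C2 alone: the methyl member bears two methyl groups there, and the cyanomethyl member bears two cyanomethyl groups, each a methylene carbon bonded to C2 and carrying a cyano group at its other end. In each member the sulfine is the three-atom chain C2, S4, O5: C2 is double-bonded to S4, which bears the positive formal charge, and S4 is singly bonded to O5, which bears the negative one. The partner is the same alkyne in both reactions, with the triple bond C9-C3 and a cyano group on each of those two carbons. Two bonds form, C2-C9 and O5-C3, and none is drawn as breaking. C2-S4 drops to a single bond and C9-C3 drops to a double bond, and the formal charges on S4 and O5 disappear. The varied groups stand directly on C2, an atom that gains a bond, and the methylene carbon of each cyanomethyl group separates its cyano group from that atom. Each product is a five-membered ring of C2, S4, O5, C3 and C9, holding one sulfur, one oxygen and three carbons. C3 and C9 each keep their cyano group. C2 is a saturated ring carbon, bearing two methyl groups in the methyl member's product and two cyanomethyl groups in the cyanomethyl member's.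

The two barriers have the same kind of zero: the separated molecules; the geometries come from B3LYP-D3(BJ)/def2-SVP for both kinds of energy, the harmonic frequencies from the same level; the numbers compared are barriers at B3LYP-D3(BJ)/def2-SVP in the gas phase; no lower barrier is named where the two lie within 1.0 kcal/mol; 298.15 K and 1 atm, ideal gas, are the conditions of the free energies; from two separated molecules a barrier in free energy also counts the free motion that is lost when the two move as one at the saddle point, which the electronic energy leaves out.

The methyl member comes to a barrier of 7.1 kcal/mol in electronic energy, the cyanomethyl member to one of 11.4 kcal/mol; the gap is 4.3 kcal/mol, and the lower barrier is the methyl member's.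

For the methyl member the barrier in free energy is 19.1 kcal/mol, for the cyanomethyl member it is 23.4 kcal/mol: the methyl member has the lower barrier, by 4.3 kcal/mol.

The methyl member's barrier moves by +12.0 kcal/mol from electronic energy to free energy, the cyanomethyl member's by +12.0 kcal/mol: taken as the cyanomethyl member's barrier less the methyl member's, the gap is +4.3 kcal/mol before the change and after, the same to the tenth.

Across 562 counted pairs of 457 reactions in this class, barriers move by 13.5 kcal/mol in the median, gaps by 0.4 kcal/mol, each taken without its sign; in eight of ten pairs the gap moves by 0.7 kcal/mol at most; 276 of the pairs have a gap that is called in electronic energy: in free energy the order is kept in 221 of these, turned round in none and too close to call in 55; this pair is among those counted.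

Should a further pair of this class come up, the estimate of the gap in free energy is the gap in electronic energy, to within 0.7 kcal/mol in eight cases of ten; a barrier by itself moves by 13.5 kcal/mol in the median, at least twice as far as a gap (0.4 kcal/mol); what is counted is what the change of the kind of energy does to a pair's gap, not the error of the harmonic treatment.

This pair's own move of the gap, 0.0 kcal/mol, lies within the 0.7 kcal/mol that covers eight cases of ten; the order of the two holds, with the methyl member the lower in electronic energy as in free energy.

How often such an estimate holds was counted on some computed cases of the class; for further cases it may hold less often.

Oxidised sulfur needs a larger basis than def2-SVP. The electronic barriers are better taken from ωB97M-V/def2-TZVP, which on the same geometries gives 16.3 kcal/mol for the methyl member and 20.7 kcal/mol for the cyanomethyl member.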